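A: Start with what is drawn: `c1co[c:3]([C:8](=[O:1])[N-:5][Cl:2])n1>>c1co[c:3]([N:5]=[C:8]=[O:1])n1.[Cl-:2]`. The molecule on the left holds a five-membered ring with one oxygen and one nitrogen. The two remaining carbons of that ring bear only hydrogen. C3 is the ring carbon between the ring oxygen and the ring nitrogen, and it carries C8 as its only substituent.

B: And what sits on C8?

A: C8 is a carbonyl carbon: O1 is double-bonded to it, and N5 is its third neighbour. N5 bears the negative charge and carries Cl2.

B: C3 and N5 have no bond on the left; C8 links them. Now name what has to change.

A: C3-N5 forms, C3-C8 breaks and N5-Cl2 breaks. C8-N5 rises to a double bond. On the right, N5 sits on the ring carbon C3, C8 stands between N5 and O1, and Cl2 stands alone as an anion.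

A: The step drawn here, read from left to right, is a Hofmann rearrangement of an N-haloamide anion to an isocyanate and a halide ion.

B: Then take it along the path, and name the terms of the energies.

A: Unless something else is named, an energy here is an electronic energy at B3LYP-D3(BJ)/ma-def2-SVP (with p functions on hydrogen) in a conductor-like polarizable continuum model of water, and a barrier is counted from the minimum at the reactant end of the path; the geometries were optimised in that medium too. By bond order is meant the Wiberg bond order in the IAO basis, by charge the IAO charge. The atom to watch is N5, shared by C3-N5 and N5-Cl2. At 2% of the stretch of the path in which the bonds change the electronic energy at B3LYP-D3(BJ)/ma-def2-SVP (with p functions on hydrogen) in a conductor-like polarizable continuum model of water is 5.3 kcal/mol above the minimum at the reactant end of the path, with C3-N5 at 2.25 Å (bond order 0.05), C3-C8 at 1.53 Å (0.89), N5-Cl2 at 1.87 Å (0.89).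

B: Where does the transition state lie?

A: The transition state lies at 39% of the stretch of the path in which the bonds change. The climb to it comes out as an 18.5 kcal/mol barrier in electronic energy above the minimum at the reactant end of the path at B3LYP-D3(BJ)/ma-def2-SVP (with p functions on hydrogen) in a conductor-like polarizable continuum model of water. Beside that barrier stands a 27.1 kcal/mol barrier in electronic energy above the minimum at the reactant end of the path at ωB97M-V/def2-TZVP//B3LYP-D3(BJ)/ma-def2-SVP (with p functions on hydrogen) in a conductor-like polarizable continuum model of water.

B: How far have the bonds come there?

A: Judged by how far the bond changes have come at the transition state, 41% on average (under 40% early, over 60% late), the transition state is central; the per cent of the stretch says where it lies on the way, which is another measure.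

B: And N5-Cl2, set against C3-N5 and C3-C8 at that point?

A: At the transition state, C3-N5 is less advanced than N5-Cl2, and N5-Cl2 is further along than C3-C8 at the transition state.

B: Do the bonds change together or one after the other?

A: Along the path C3-C8 lags behind N5-Cl2. On those two bonds, N5-Cl2 reaches half of its change at 34% of the stretch of the path in which the bonds change, and C3-C8 reaches half of its change at 55% of that stretch. The path has a single stage.

B: What do C3-N5, C3-C8 and N5-Cl2 look like further on?

A: At 49% of the stretch of the path in which the bonds change the electronic energy at B3LYP-D3(BJ)/ma-def2-SVP (with p functions on hydrogen) in a conductor-like polarizable continuum model of water is 16.0 kcal/mol above the minimum at the reactant end of the path, with C3-N5 at 1.72 Å (bond order 0.56), C3-C8 at 1.62 Å (0.57), N5-Cl2 at 2.49 Å (0.18). At 49% of that stretch the path is not yet at its end: the energy there lies 59.4 kcal/mol above the minimum at the product end of the path. The step has a reaction energy in electronic energy between the minima at the two ends of the path at B3LYP-D3(BJ)/ma-def2-SVP (with p functions on hydrogen) in a conductor-like polarizable continuum model of water that comes to -43.4 kcal/mol. This step's reaction energy is better taken from ωB97M-V/def2-TZVP, which on the same geometries gives -35.6 kcal/mol.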